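In `COC[C:3](=[S:6])[O:5][c:7]1ccccc1>>COC[C:3]([S:6][c:7]1ccccc1)=[O:5]`, the bond C7-S6 has to be made and the bond C7-O5 has to be broken. As drawn, from left to right, this step is a 1,3 shift of an aryl group from oxygen to sulfur in O-aryl thiono compounds.

What is the molecule on the left? It is a thiono ester, `COC[C:3](=[S:6])[O:5][c:7]1ccccc1`. C3 carries a double bond to S6 and a single bond to O5, and its third neighbour is a methylene carbon that bears a methoxy group. O5 links C3 to C7, and C7 is one carbon of a phenyl ring.

What sits at the two atoms that exchange a partner? C7 has two ring neighbours, with O5 as its third partner, and it carries no hydrogen. S6 in the reactant is bound to C3 alone.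

What is new on the right? The product is a thioester, `COC[C:3](=[O:5])[S:6][c:7]1ccccc1`. S6 now bridges C3 and C7, and O5 is bound to C3 alone. O5-C3 rises to a double bond, and C3-S6 drops to a single bond.

Which atoms carry a formal charge? None does, in either structure: both molecules are drawn neutral.

The two barriers are taken from the reactant at its lowest located minimum; one level serves throughout, B3LYP-D3(BJ)/def2-SVP, for geometries and harmonic frequencies too; free energies are for an ideal gas at 1 atm, 298.15 K; in this class one molecule passes through the saddle point.

To reach a free energy of activation the electronic barrier is corrected for zero-point energy, for thermal enthalpy and, through minus the temperature times its change, for entropy.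

A correction of -0.9 kcal/mol leads from this step's barrier of 41.6 kcal/mol in electronic energy to 40.7 kcal/mol in free energy.

The corrections of 253 counted steps of the class have a median of -1.1 kcal/mol; four fifths lie from -1.8 kcal/mol to -0.4 kcal/mol; the step told here lies inside that range.

For a further step of the class: its electronic barrier less 1.1 kcal/mol, margin 0.7 kcal/mol: enough in at least four of five counted steps.

Here: 41.6 kcal/mol less 1.1 kcal/mol leaves 40.5 kcal/mol, against 40.7 kcal/mol computed: 0.2 kcal/mol apart, inside the margin.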